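Student: How high is the barrier when these two molecules close a ring, and what does the transition state look like?

Tutor: Let us begin with what a forecaster thought on seeing only the structures. The forecaster reasoned that a cyano group on the diene would pull its frontier orbitals down. It reasoned that an aldehyde with no catalyst should be a poor two-atom component, and that the thienyl group should steady the carbonyl further. The electronic match was therefore expected to be weak, and the forecaster expected the cost of bringing two molecules together to come on top of the barrier. For the geometry, the forecaster reasoned that the carbonyl carbon should be the electrophilic end and that the diene terminus remote from the cyano group should be the nucleophilic one. It concluded that the carbon-carbon contact should be the more advanced of the two, and that the carbon-oxygen contact should stay clearly longer. On the place of the saddle point along the path, the forecaster guessed central.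

Now the structures themselves. To fix the names, partner A is `[CH2:9]=[CH:3][C:5](=[CH2:7])C#N`, which bears C3, C5, C7 and C9, and partner B is `[O:6]=[CH:2]c1cccs1`, which bears C2 and O6. Written with its labels, the whole change is `N#C[C:5]([CH:3]=[CH2:9])=[CH2:7].c1csc([CH:2]=[O:6])c1>>N#C[C:5]1=[CH:3][CH2:9][C@@H:2](c2cccs2)[O:6][CH2:7]1`. Two bonds form: C9-C2 forms between the unsubstituted vinyl end of the diene and the aldehyde carbon, and C7-O6 forms between the methylene end next to the cyano-bearing carbon and the carbonyl oxygen. Inside the diene, C3-C5 rises to a double bond, while C9-C3 drops to a single bond and C5-C7 drops to a single bond. The carbonyl bond C2-O6 drops to a single bond too. The reacting atoms form a ring of six at the transition state, and the path treated is the endo one. The product `N#C[C:5]1=[CH:3][CH2:9][C@@H:2](c2cccs2)[O:6][CH2:7]1` carries the thienyl group on C2 and the cyano group on C5.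

Take the geometry of the saddle point next, one contact at a time. The optimised structure has C9-C2 at 2.30 Å at the transition state. For this carbon-carbon contact, the forecast of 2.10 Å for C9-C2 was 0.20 Å too short. At the other end of the diene the calculation finds C7-O6 at 1.78 Å. The forecast of 2.40 Å for C7-O6 was 0.62 Å too long.

Distances are one measure, and bond orders are another. A word on definitions: bond orders are Wiberg bond orders in the IAO basis and charges are IAO charges, at B3LYP-D3(BJ)/def2-SVP. By that measure the bond order of C9-C2 at the transition state, 0.32, is smaller than that of C7-O6, 0.54. Counted against the product, C9-C2 has covered 32% of the way to its product bond order at the transition state, and C7-O6 has covered 55% of the way to its product bond order. Over both contacts, on average the two forming bonds stand at 43% of their change in bond order. As to where the saddle point lies on the path, the blind forecast that the transition state would be central holds: the transition state is central.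

That leaves your question about the height. The convention comes before the number: unless something else is named, an energy here is a free energy (low modes after Grimme, 1 M) at ωB97M-V/def2-TZVP on geometries from B3LYP-D3(BJ)/def2-SVP in the gas phase, and a barrier is counted from the separated molecules. The climb to the saddle point comes out as a 39.1 kcal/mol barrier in free energy (low modes after Grimme, 1 M) above the separated molecules at ωB97M-V/def2-TZVP//B3LYP-D3(BJ)/def2-SVP in the gas phase. Set against this value, the blind forecast of 31.0 kcal/mol for the barrier in free energy (low modes after Grimme, 1 M) above the separated molecules at ωB97M-V/def2-TZVP//B3LYP-D3(BJ)/def2-SVP in the gas phase was 8.1 kcal/mol too low.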